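`COC(=O)[C:8]1=[C:3](F)[CH2:1][S:6](=O)(=O)[CH2:2]1`

The bonds to watch are C1-S6, C2-S6, C1-C3, C8-C2 and C3-C8, all labelled in `COC(=O)[C:8]1=[C:3](F)[CH2:1][S:6](=O)(=O)[CH2:2]1>>COC(=O)[C:8]([C:3](F)=[CH2:1])=[CH2:2].O=[S:6]=O`. The ring as drawn has five atoms: S6, C1, C3, C8 and C2. C3 carries the fluorine, C8 carries the ester group, and S6 carries two oxygens. C1-S6 breaks and C2-S6 breaks, and S6 leaves with its two oxygens. C1-C3 rises to a double bond, C8-C2 rises to a double bond, and C3-C8 drops to a single bond. What remains is the open chain `C=C(F)C(=C)C(=O)OC`, and what leaves is `O=S=O`. As drawn, from left to right, this step is a cheletropic loss of sulfur dioxide from a 3-sulfolene to a diene.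

The saddle point and the minima on both sides were optimised once, at B3LYP-D3(BJ)/def2-SVP in gas phase. The energies at M06-2X/6-31G(d) and PBE0-D3(BJ)/def2-TZVP are single points on those same structures, with no atom moved. A chemist reading a barrier for this step wants to know what the name of the level beside it is worth. How far apart do the barriers lie at these three levels? Does each of the other two levels shift the barrier the same way? And what becomes of the energy balance between the two sides?

A word on bookkeeping: energies are given in electronic energy at B3LYP-D3(BJ)/def2-SVP in the gas phase, unless something else is named, and a barrier is counted from the reactant at its lowest located minimum.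

Start with the shifts, and take M06-2X/6-31G(d) as the next level to look at. Set against B3LYP-D3(BJ)/def2-SVP, M06-2X/6-31G(d)//B3LYP-D3(BJ)/def2-SVP raises the barrier, counted from the reactant at its lowest located minimum, by 10.0 kcal/mol, both in electronic energy in the gas phase. Then put the same structures through PBE0-D3(BJ)/def2-TZVP. Set against B3LYP-D3(BJ)/def2-SVP, PBE0-D3(BJ)/def2-TZVP//B3LYP-D3(BJ)/def2-SVP raises the barrier, counted from the reactant at its lowest located minimum, by 13.6 kcal/mol, both in electronic energy in the gas phase.

Now the barriers themselves, with the geometry's own level at the head of the line. Keeping the structures of the saddle point and of the minima on both sides as B3LYP-D3(BJ)/def2-SVP gave them, the barrier in electronic energy above the reactant at its lowest located minimum in the gas phase is 20.6 kcal/mol at B3LYP-D3(BJ)/def2-SVP, 30.6 kcal/mol at M06-2X/6-31G(d) and 34.2 kcal/mol at PBE0-D3(BJ)/def2-TZVP.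

Still open is the energy balance between the ring and the two products. The calculation gives a reaction energy of 4.7 kcal/mol in electronic energy between the separate, relaxed molecules of the two sides at B3LYP-D3(BJ)/def2-SVP in the gas phase. Next to it stands a reaction energy of 12.4 kcal/mol in electronic energy between the separate, relaxed molecules of the two sides at M06-2X/6-31G(d)//B3LYP-D3(BJ)/def2-SVP in the gas phase. The third entry is a reaction energy of 23.8 kcal/mol in electronic energy between the separate, relaxed molecules of the two sides at PBE0-D3(BJ)/def2-TZVP//B3LYP-D3(BJ)/def2-SVP in the gas phase. Outside that comparison, for steps of this kind the more reliable ωB97M-V/def2-TZVP puts the reaction energy about 7 kcal/mol lower than PBE0-D3(BJ)/def2-TZVP does, which would make it about +17 kcal/mol for this step. ωB97M-V/def2-TZVP also gives this step a barrier of 34.6 kcal/mol.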